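`[H]/[N:7]=[CH:3]/C.C/[CH:8]=[CH:6]/[NH:1]O`

For C3-C8, N7-H1 and N1-H1, the bonds that have to be made and broken, read the labels on the drawn reaction `[H]/[N:7]=[CH:3]/C.C/[CH:8]=[CH:6]/[NH:1]O>>C[CH:3]([NH2:7])[CH:8](C)/[CH:6]=[N:1]\O`. The steps of one class all share one pattern of changing bonds between the same elements; in this step a carbon-carbon bond forms, a hydrogen-nitrogen bond forms, a hydrogen-nitrogen bond breaks, a carbon-nitrogen single bond becomes a double bond, a carbon-carbon double bond becomes a single bond and a carbon-nitrogen double bond becomes a single bond; the members are steps that start from two molecules, taken from a public data set and computed anew. The class takes in which changing bonds share an atom and leaves out all else in a structure; in size the members go up to 10 non-hydrogen atoms.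

One molecule is a small imine: N7 is double-bonded to C3 and bears one hydrogen, while C3 bears one hydrogen and a methyl group. The other is an enamine with a hydroxyl group on its nitrogen: N1 bears that hydroxyl group and H1 and is singly bonded to C6, C6 bears one hydrogen and is double-bonded to C8, and C8 bears one hydrogen and a methyl group.

C3-C8 forms and joins the two molecules. H1 passes from N1 to N7: N1-H1 breaks and N7-H1 forms. C3-N7 drops to a single bond, C8-C6 drops to a single bond, and C6-N1 rises to a double bond. At the saddle point the six reacting atoms C3, C8, C6, N1, H1 and N7 form a ring. The product is an oxime that also carries a primary amine: C3 now bears the amino group built on N7, C8 is a saturated carbon linking C3 to C6, and C6 is the oxime carbon.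

Geometries from B3LYP-D3(BJ)/def2-SVP; on them electronic energies in the gas phase, barriers from the separated molecules. At B3LYP-D3(BJ)/def2-SVP this step's barrier is 10.7 kcal/mol, at ωB97M-V/def2-TZVP 19.8 kcal/mol: a move by +9.1 kcal/mol. Among the 34 steps of its class computed alike the median move is +8.2 kcal/mol; between +6.6 kcal/mol and +9.2 kcal/mol lie eight of ten: this step lies inside that span. Take the barrier at B3LYP-D3(BJ)/def2-SVP of a next step computed alike and add the median of its class; the barrier at ωB97M-V/def2-TZVP should lie within 1.6 kcal/mol of that: it held in eight of ten or more of these steps. Left as it stands, this step's 10.7 kcal/mol at B3LYP-D3(BJ)/def2-SVP lies 9.1 kcal/mol from its barrier at ωB97M-V/def2-TZVP; adding the median gives 18.9 kcal/mol and leaves 0.9 kcal/mol: within the allowance. This step is itself among the 34 steps counted.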